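Question: what does the group at the end of the alkyne chain do to the barrier and the transition state of `c1ccc([C:4]#[N+:2][S-:6])cc1.COCC[C:1]#[CH:8]>>COCC[c:1]1[c:4](-c2ccccc2)[n:2][s:6][cH:8]1`, set beside the same reaction of `[CH:8]#[C:1]CCC(=O)OC`? Answer: the dipole partner `[S-:6][N+:2]#[C:4]c1ccccc1` is the same in both members, with the phenyl ring on C4. Among the alkyne carbons, C8 bears a hydrogen and C1 bears the chain. That chain starts with two methylene carbons in both members. Behind them stands the ether oxygen of the methoxymethyl member or the ester group of the (methoxycarbonyl)methyl member. The change therefore sits further off, on no atom that gains a bond and next to none of them. The bonds that form, C4-C1 and S6-C8, are the same in both.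

The forecaster reasoned that neither group was conjugated with the triple bond and that any influence on it would be a weak inductive pull through sigma bonds. The forecaster judged the ester group a little more withdrawing but expected that difference to be slight at this distance. The forecaster expected any extra contact between the ester group and the phenyl ring to cancel against the extra size of that group. The forecaster concluded that the two barriers would be about the same and that the gap between them would be very small.

Unless something else is named, barriers are counted from the separated molecules and given in electronic energy, in the gas phase, at ωB97M-V/def2-TZVP//B3LYP-D3(BJ)/def2-SVP. On the two barriers themselves: the blind forecast that the two barriers would come out about the same does not hold: the barrier in electronic energy above the separated molecules at ωB97M-V/def2-TZVP//B3LYP-D3(BJ)/def2-SVP in the gas phase for the (methoxycarbonyl)methyl member, 11.5 kcal/mol, is lower than that for the methoxymethyl member, 12.6 kcal/mol. The blind forecast of 0.4 kcal/mol for the gap between the two barriers in electronic energy above the separated molecules at ωB97M-V/def2-TZVP//B3LYP-D3(BJ)/def2-SVP in the gas phase came out 0.7 kcal/mol too small. Set side by side, the barrier in electronic energy above the separated molecules at ωB97M-V/def2-TZVP//B3LYP-D3(BJ)/def2-SVP in the gas phase of the methoxymethyl member lies 1.1 kcal/mol above that of the (methoxycarbonyl)methyl member.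

Next come the transition states. The bond orders are of Wiberg's kind, in the IAO basis and the charges are IAO charges, at B3LYP-D3(BJ)/def2-SVP. The transition state is early in both members. The bond to ask about is C4-C1, on the carbon that carries the chain, and then S6-C8. S6-C8 and C4-C1 are about equally far along at the transition state of the methoxymethyl member, and S6-C8 and C4-C1 are about equally far along at the transition state of the (methoxycarbonyl)methyl member. Across the reacting atoms, the two members are about the same in the mean share of their change in bond order that the two forming bonds have made, the charge on C4, the charge on S6, the charge on C1, the charge on C8 and the synchronicity, all at the transition state. At the end of the step, the reaction energy in electronic energy between the separate, relaxed molecules of the two sides at ωB97M-V/def2-TZVP//B3LYP-D3(BJ)/def2-SVP in the gas phase for the (methoxycarbonyl)methyl member, -84.6 kcal/mol, and that for the methoxymethyl member, -84.5 kcal/mol, are about the same. Finally, the barrier in electronic energy above the separated molecules at B3LYP-D3(BJ)/def2-SVP in the gas phase for the (methoxycarbonyl)methyl member, 7.3 kcal/mol, is lower than that for the methoxymethyl member, 8.6 kcal/mol.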